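The ring of atoms in which the bonds change in `N#CC[N:7]=[N+:6]=[N-:1].CO[C:4](C)=[CH2:2]>>CO[C@:4]1(C)[N:1]=[N:6][N:7](CC#N)[CH2:2]1` has five members at the saddle point: N7, N6, N1, C4 and C2. Three of these atoms come from the azide `N#CC[N:7]=[N+:6]=[N-:1]` and two from the alkene `[CH2:2]=[C:4](C)OC`. In the azide the nitrogens form a chain that runs N7, N6, N1. N7 carries the cyanomethyl group, N6 in the middle bears a formal positive charge, and N1, the terminal nitrogen, bears a formal negative charge. In the alkene a double bond joins C2, a methylene end with two hydrogens, to C4, which carries a methoxy group and a methyl group. Both ends of the nitrogen chain and both carbons of the alkene take part, and N6 takes no new partner. The labels across the arrow pair C2 with N7 and C4 with N1, so the methylene end goes to the nitrogen that carries the cyanomethyl group, and the carbon with the methoxy group goes to the terminal nitrogen. N7-C2 and N1-C4 form in the same step. C2-C4 drops to a single bond, and N7-N6 drops to a single bond. N6-N1 is drawn as a double bond on both sides of the arrow. In the product `CO[C@@:4]1(C)[CH2:2][N:7](CC#N)[N:6]=[N:1]1`, N7 has three single bonds, and C4 carries four different groups: the methoxy group, the methyl group, N1 and C2. The formal charges of the azide are gone from the drawn product. The cyano group is drawn the same on both sides of the arrow.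

No structure was relaxed in a solvent: each number there rests on single points at the gas-phase geometries and is set against the gas phase; energies are electronic, at B3LYP-D3(BJ)/def2-SVP, the barrier counted from the complex of the two partners; 0.5 kcal/mol or less counts as about the same. For this step the calculation gives a barrier of 24.6 kcal/mol in the gas phase. For acetonitrile, the conductor-like model lowers the barrier by 1.6 kcal/mol; SMD lowers it by 2.6 kcal/mol. For toluene, the conductor-like model lowers the barrier by 0.8 kcal/mol; SMD lowers it by 2.0 kcal/mol. Acetonitrile leaves the barrier 0.8 kcal/mol below where toluene leaves it, both in the conductor-like model. The charges are IAO charges. The labelled atoms are the three azide nitrogens N7, N6 and N1 and the two alkene carbons C4 and C2, and at them N7-C2 and N1-C4 form, while N7-N6 and C2-C4 each drop to a single bond. Signs aside, the labelled atoms bear 0.31 e less charge at the transition state than at the reactant end of the path. Of every 100 steps computed alike whose labelled atoms bear over 0.10 e less charge, signs aside, at the transition state, acetonitrile in the conductor-like model lowers the barrier in 31, leaves it about the same in 35 and raises it in 34: this step is one of the 31 with the lower barrier; in SMD acetonitrile lowers this step's barrier.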